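The forecaster's opening thought fell on the charged ring of this reaction: `O=S(=O)(C[C@H](c1ccc(C(F)(F)F)cc1)[OH:3])c1ccccc1.Cn1cc[n+:7]([C:5](C)=O)c1.CC(=O)[O-:9]>>C[C:5](=O)[O:3][C@H](CS(=O)(=O)c1ccccc1)c1ccc(C(F)(F)F)cc1.CC(=O)[OH:9].Cn1cc[n:7]c1`. The forecaster had the drawings, the changing bonds, the method and the questions, but no number. As drawn, the step is an acyl transfer from an acyl imidazolium ion to an alcohol, with a carboxylate taking the proton.

What has to be known about the acetyl methylimidazolium? The forecaster reasoned that it would be a very strong acylating agent because its positively charged ring would be an excellent leaving group. It expected O3 to attack C5 with O9 removing H3. What has to be known about the substrate? The forecaster judged that the sulfonyl group and the aryl ring with its trifluoromethyl group would pull electron density away from the hydroxyl group. It expected this to help proton removal and to make O3 a slightly poorer nucleophile.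

What would the charges of the partners do? The forecaster pictured the reactants as a tightly bound ion pair. It pictured the acetate beside the hydroxyl group and the acidic ring hydrogens. The forecaster reasoned that neutralising the charge would cost something and would be strongly favourable overall. Where, then, should the barrier come from? It expected the main cost to lie in reorganising that pair and in pyramidalising C5.

How far should the proton go at the saddle point? The forecaster argued that the acetate should be a much stronger base than the developing alkoxide needs. It expected the proton to have moved toward O9 short of a complete transfer. And what of the leaving group? The forecaster reasoned that the transition state would be addition-like, with C5 turning tetrahedral. It expected expulsion of the imidazole to come after the transition state and C5-N7 to be stretched only moderately.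

Now the energies, and each claim can be put to the test. The energies and geometries were produced by a neural network potential, OrbMol v2. The potential aims to copy ωB97M-V/def2-TZVPD. A small network taught on like steps at the potential's target DFT level corrected each electronic energy. Numbers mean gas-phase electronic energy, measured from the starting minimum; in that minimum the molecules lie together as a single complex.

How high is the climb? The reactants face a 10.0 kcal/mol barrier. The blind forecast of 11.0 kcal/mol for the barrier turned out 1.0 kcal/mol too high. And what separates the two sides of the step? This step carries a reaction energy of -25.9 kcal/mol, between the minima at either end, where the products remain together as one complex. The start is one located arrangement of the partners, in one conformer, which need not be the lowest.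

What has to be known next is the geometry, beginning with the new bond. The optimised structure has O3-C5 measuring 1.98 Å at the transition state beside an O3-C5 distance of 1.35 Å at the end of the path. The Wiberg bond orders were taken from GFN2-xTB. Then comes O3-C5 with a bond order of 0.34 in the transition structure.

Where does H3 stand between O3 and O9? The calculation returns O3-H3 measuring 1.00 Å at the path's start. Beside that stands O3-H3 measuring 1.35 Å at the saddle point, with H3-O9 at 1.11 Å at the transition state. The forecast of 1.12 Å for H3-O9 turned out 0.01 Å too long. Next comes H3-O9 measuring 1.01 Å at the path's product end. The two bonds to H3 carry O3-H3 with a bond order of 0.27 at the saddle point and H3-O9 with a bond order of 0.56.

What remains to be asked about is the nitrogen N7. Its bond to C5 carries C5-N7 with a bond order of 0.83. The computed geometries set C5-N7 measuring 1.45 Å at the reactant end beside C5-N7 of length 1.51 Å at the transition state. The guess of 1.60 Å for C5-N7 was 0.09 Å too long. The electronic energies hold no zero-point energy, while a hydrogen moves in this step. The drawing leaves out a hydrogen bond from the former H3 to N7, present at the end. The path ends with the imidazole off the carbon, and a shallow adduct in between cannot be ruled out at the reference level.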